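As drawn, the azide `N#CC[N:1]=[N+:8]=[N-:4]` carries a cyanomethyl group on N1, while N4 is its unsubstituted end and N8 lies between them. In the alkyne `CC[C:9]#[C:3]C(=O)OC`, C3 bears the methyl ester group and C9 an ethyl group. The product `CC[c:9]1[n:4][n:8][n:1](CC#N)[c:3]1C(=O)OC` is a five-membered ring. To reach it, N1-C3 forms and N4-C9 forms, so the substituted nitrogen ends up next to the ester-bearing carbon.

From the structures alone, the forecaster reasoned that the ester group on the alkyne should ease the addition. It reasoned that the cyanomethyl group on the azide would partly cancel this help by weakening the azide as a donor. The forecaster judged this pairing of ends to be the less natural one, and it expected the climb to be raised somewhat by that. For the reaction energy, the forecaster argued that the new sigma bonds and the stable ring should release a great deal of energy, and it expected the ester next to the ring to add a little further.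

A convention is needed before any energy is quoted: what follows is electronic energy at ωB97M-V/def2-TZVP on geometries from B3LYP-D3(BJ)/def2-SVP in the gas phase wherever nothing else is named, with each barrier counted from the separated molecules. For this saddle point the calculation gives a barrier of 17.3 kcal/mol in electronic energy above the separated molecules at ωB97M-V/def2-TZVP//B3LYP-D3(BJ)/def2-SVP in the gas phase. The blind forecast of 22.0 kcal/mol for the barrier in electronic energy above the separated molecules at ωB97M-V/def2-TZVP//B3LYP-D3(BJ)/def2-SVP in the gas phase was 4.7 kcal/mol too high. Across the whole step the result is a -78.5 kcal/mol reaction energy in electronic energy between the separate, relaxed molecules of the two sides at ωB97M-V/def2-TZVP//B3LYP-D3(BJ)/def2-SVP in the gas phase. On that quantity, the blind forecast of -62.0 kcal/mol for the reaction energy in electronic energy between the separate, relaxed molecules of the two sides at ωB97M-V/def2-TZVP//B3LYP-D3(BJ)/def2-SVP in the gas phase was 16.5 kcal/mol too high.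

The same saddle point can be quoted in other kinds of energy. Zero-point energy is the vibrational energy that a molecule keeps even in its lowest vibrational state. With this term included, going from electronic energy to electronic energy with zero-point energy at B3LYP-D3(BJ)/def2-SVP in the gas phase moves the barrier, counted from the separated molecules, by 0.8 kcal/mol, which counts as about the same. For the enthalpy, going from electronic energy to enthalpy at B3LYP-D3(BJ)/def2-SVP in the gas phase moves the barrier, counted from the separated molecules, by 0.3 kcal/mol, which counts as about the same. The next kind is the free energy, where the computed value is a barrier of 32.5 kcal/mol in free energy (harmonic, 1 atm) above the separated molecules at ωB97M-V/def2-TZVP//B3LYP-D3(BJ)/def2-SVP in the gas phase. With the other treatment of the low modes one obtains a barrier of 32.5 kcal/mol in free energy (low modes after Grimme, 1 atm) above the separated molecules at ωB97M-V/def2-TZVP//B3LYP-D3(BJ)/def2-SVP in the gas phase. Changing the standard state leads to a barrier of 30.6 kcal/mol in free energy (harmonic, 1 M) above the separated molecules at ωB97M-V/def2-TZVP//B3LYP-D3(BJ)/def2-SVP in the gas phase.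

There remains the level of theory, applied to unchanged geometries: the barrier in electronic energy above the separated molecules in the gas phase, always with the saddle point and the minima on both sides as optimised at B3LYP-D3(BJ)/def2-SVP, comes to 10.9 kcal/mol at B3LYP-D3(BJ)/def2-SVP, 20.1 kcal/mol at M06-2X/def2-TZVP, 11.1 kcal/mol at PBE0-D3(BJ)/def2-SVP, 15.1 kcal/mol at PBE0-D3(BJ)/def2-TZVP and 17.3 kcal/mol at ωB97M-V/def2-TZVP. Against the geometry's own level, going from B3LYP-D3(BJ)/def2-SVP to PBE0-D3(BJ)/def2-SVP//B3LYP-D3(BJ)/def2-SVP, in electronic energy in the gas phase, moves the barrier, counted from the separated molecules, by 0.2 kcal/mol, which counts as about the same. With the bigger basis set, going from B3LYP-D3(BJ)/def2-SVP to PBE0-D3(BJ)/def2-TZVP//B3LYP-D3(BJ)/def2-SVP, in electronic energy in the gas phase, raises the barrier, counted from the separated molecules, by 4.2 kcal/mol. Finally, going from B3LYP-D3(BJ)/def2-SVP to M06-2X/def2-TZVP//B3LYP-D3(BJ)/def2-SVP, in electronic energy in the gas phase, raises the barrier, counted from the separated molecules, by 9.2 kcal/mol.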